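Start from the drawing, with the difluoromethyl member: `CC[N+:7](=[CH2:5])[O-:1].C[C:9](C)=[CH:3]C(F)F>>CC[N:7]1[CH2:5][C@@H:3](C(F)F)[C:9](C)(C)[O:1]1`. The trifluoromethyl member is drawn the same way: `CC[N+:7](=[CH2:5])[O-:1].C[C:9](C)=[CH:3]C(F)(F)F>>CC[N:7]1[CH2:5][C@@H:3](C(F)(F)F)[C:9](C)(C)[O:1]1`. On the nitrone side, C5 is a methylene end, double-bonded to N7, and N7 carries the ethyl group and O1, which holds the formal negative charge. On the alkene side, C9 carries two methyl groups, and C3 carries one hydrogen and the fluorinated group. Two bonds form, C5-C3 and O1-C9, and these close a ring of five atoms. C5-N7 drops to a single bond, and C3-C9 drops to a single bond.

What differs between the two is the group on C3. The difluoromethyl group has a hydrogen on its carbon where the trifluoromethyl group has a third fluorine. That swap stands one atom away from C3, and C3 is itself an atom that takes a new bond.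

The forecaster reasoned that the fluoroalkyl group would pull density away from the alkene. It reasoned that the step would be governed by donation from the nitrone into the alkene, and that a better acceptor would have a lower barrier. A third fluorine should pull the vacant orbital of the alkene down further. The forecaster expected the extra size of the trifluoromethyl group to add some cost. It judged that the electronic gain should outweigh that cost, but the step from two fluorines to three was thought to be incremental. The forecaster concluded that the trifluoromethyl member would have the lower barrier, and it guessed a narrow gap between the two.

Unless the sentence names something else, read every energy as electronic energy at ωB97M-V/def2-TZVP on geometries from B3LYP-D3(BJ)/def2-SVP in the gas phase and every barrier as measured from the separated molecules. On the direction of the effect, the blind forecast that the trifluoromethyl member would have the lower barrier holds: the barrier in electronic energy above the separated molecules at ωB97M-V/def2-TZVP//B3LYP-D3(BJ)/def2-SVP in the gas phase for the difluoromethyl member, 10.0 kcal/mol, is higher than that for the trifluoromethyl member, 8.6 kcal/mol. The blind forecast of 1.2 kcal/mol for the gap by which the trifluoromethyl member would lie below the other, both barriers taken in electronic energy above the separated molecules at ωB97M-V/def2-TZVP//B3LYP-D3(BJ)/def2-SVP in the gas phase, came out 0.2 kcal/mol too small, which counts as a hit. In the calculation, the barrier in electronic energy above the separated molecules at ωB97M-V/def2-TZVP//B3LYP-D3(BJ)/def2-SVP in the gas phase of the difluoromethyl member lies 1.4 kcal/mol above that of the trifluoromethyl member.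

On to the transition states. The charges are IAO charges and the bond orders are of Wiberg's kind, in the IAO basis, at B3LYP-D3(BJ)/def2-SVP. The bond to ask about now is C5-C3, which forms at the carbon carrying the varied group. O1-C9 is its partner at the other end of the alkene. Taking the difluoromethyl member, at the transition state of the difluoromethyl member, C5-C3 and O1-C9 are about equally far along. C5-C3 and O1-C9 are about equally far along at the transition state of the trifluoromethyl member. The two members are about the same in the C5-C3 distance, the O1-C9 distance, the charge on C5, the charge on O1 and the charge on C9, all at the transition state.

Next, the atom that carries the varied group: the calculation has -0.24 e on C3 at the transition state of the difluoromethyl member, beside -0.26 e on C3 at the transition state of the trifluoromethyl member.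

For the position on the path, the transition state is early in both members. As for where the step ends, the reaction energy in electronic energy between the separate, relaxed molecules of the two sides at ωB97M-V/def2-TZVP//B3LYP-D3(BJ)/def2-SVP in the gas phase for the trifluoromethyl member, -37.5 kcal/mol, and that for the difluoromethyl member, -36.8 kcal/mol, are about the same. For a last check on the barriers, the barrier in electronic energy above the separated molecules at B3LYP-D3(BJ)/def2-SVP in the gas phase for the trifluoromethyl member, 2.3 kcal/mol, and that for the difluoromethyl member, 2.6 kcal/mol, are about the same.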